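`COC(=O)[C:8](C)=[N+:7]=[N-:4].CCC[C:3]#[C:6]C`

I start with the ring: C8, N7, N4, C6 and C3, five atoms in all. I want the whole drawing in front of me. The reaction as drawn is `COC(=O)[C:8](C)=[N+:7]=[N-:4].CCC[C:3]#[C:6]C>>CCC[C:3]1=[C:6](C)[N:4]=[N:7][C@:8]1(C)C(=O)OC`. As drawn, from left to right, this step is a 1,3-dipolar cycloaddition of a diazo compound to an alkyne.

I read the left side. In the diazo compound, C8 carries a methyl group and the ester group. C8 is double-bonded to N7, and N7 stands between C8 and N4. N7 carries a positive formal charge. N4 is the terminal nitrogen and carries a negative one. In the alkyne, C3 carries a propyl chain and C6 carries a methyl group. C3-C6 is a triple bond.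

Now the right side. C8 is bonded to C3, and N4 is bonded to C6. Two bonds form: C8-C3 and N4-C6. That closes the ring. C8-N7 drops to a single bond. C3-C6 is drawn double here. N7-N4 is drawn double on both sides. The formal charges on N7 and N4 are gone. C8 now holds four groups: its methyl group, its ester group, C3 and N7. C3 keeps its propyl chain, and C6 keeps its methyl group.

That settles the bookkeeping. Two things are open: where the transition state lies and how high it stands. I fix the terms now: here the level is B3LYP-D3(BJ)/def2-SVP in the gas phase, energies are told in electronic energy and a barrier is measured from the complex of the two partners, save where something else is named. One more convention: the bond orders are of Wiberg's kind, in the IAO basis and the charges are IAO charges. The path has a single stage.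

I put my eye on C8 and C3, then on N4 and C6. 1% into the stretch of the path in which the bonds change, the electronic energy at B3LYP-D3(BJ)/def2-SVP in the gas phase stands at 15.6 kcal/mol above the complex of the two partners; C8-C3 is 2.64 Å long (bond order 0.05), N4-C6 is 2.55 Å long (0.06).

Where does the transition state lie? The transition state comes at 34% of the stretch of the path in which the bonds change.

How high does it stand? The climb comes out as a 24.2 kcal/mol barrier above the complex of the two partners, in electronic energy at B3LYP-D3(BJ)/def2-SVP in the gas phase. Beside it I place a 25.7 kcal/mol barrier above the complex of the two partners, in electronic energy at ωB97M-V/def2-TZVP//B3LYP-D3(BJ)/def2-SVP in the gas phase.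

How far have the bond changes come there? Judged by how far the bond changes have come at the transition state, 28% on average (under 40% early, over 60% late), the transition state is early; the per cent of the stretch says where it lies on the way, which is another measure.

I go on along the path and look at C8-C3 and N4-C6 again. 76% into the stretch of the path in which the bonds change, the electronic energy at B3LYP-D3(BJ)/def2-SVP in the gas phase stands at 2.3 kcal/mol below the complex of the two partners; C8-C3 is 1.82 Å long (bond order 0.79), N4-C6 is 1.76 Å long (0.81).

From the point at 76% of that stretch the energy has 34.0 kcal/mol yet to fall to the minimum at the product end of the path. The calculation gives a -36.3 kcal/mol reaction energy between the minima at the two ends of the path, in electronic energy at B3LYP-D3(BJ)/def2-SVP in the gas phase.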